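At the saddle point of `C/[CH:7]=[C:1](\C)C[NH:9][CH:3]=O>>C[CH:7]([CH:3]=O)[C:1]1(C)C[NH:9]1`, the reacting atoms C1, C7, C3 and N9 form a ring of four atoms. This step is classed by the bonds that change in it: a carbon-carbon bond forms, a carbon-nitrogen bond forms, a carbon-nitrogen bond breaks and a carbon-carbon double bond becomes a single bond; the other members are steps that start from one molecule, taken from two public data sets and computed anew, that share this pattern. In the steps of one class the same bonds change and the same ones share an atom; the members have at most 10 non-hydrogen atoms. The reactant is an open-chain formamide with an alkene in its chain. Its carbon-carbon double bond joins C7, which carries one hydrogen and a methyl group, to C1, which carries a methyl group and a methylene group. That methylene group links C1 to N9, the amide nitrogen, which bears one hydrogen and the formyl carbon C3. C3 carries one hydrogen and a doubly bonded oxygen. C3-C7 forms between the formyl carbon and the alkene carbon C7. N9-C1 forms between the nitrogen and the other alkene carbon. N9-C3 breaks, and C1-C7 drops to a single bond. The product is an aziridine with an aldehyde in its side chain: N9, C1 and the methylene carbon make up a new ring of three atoms. In it N9 bears its hydrogen and two ring carbons, and C1 bears the methyl group and C7. C7 now carries hydrogen, methyl and the aldehyde carbon C3. In this class one molecule passes through the saddle point; level, geometries and harmonic frequencies: B3LYP-D3(BJ)/def2-SVP, gas phase; both barriers count from the minimum at the reactant end of the path. No vibration is ever at rest; what all of them keep at absolute zero is the zero-point energy, and its change enters the barrier. The electronic barrier of this step, 71.7 kcal/mol, becomes 70.4 kcal/mol with zero-point energy: the correction amounts to -1.3 kcal/mol. Counted over 180 of the class's steps, the correction has a median of -2.0 kcal/mol; the middle four fifths reach from -3.8 kcal/mol to -1.2 kcal/mol; the step told here lies inside that range. With only the electronic barrier of a further step in hand: take off 2.0 kcal/mol, keep 1.8 kcal/mol as margin; at least four of five counted steps lay inside. Here: 69.7 kcal/mol with the median correction, 70.4 kcal/mol by the calculation: 0.7 kcal/mol apart, inside the margin.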